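We begin with the ring of atoms in which the bonds change, and to find it you need the reaction as drawn: `C[CH2:5]C.N[N:9](N)[CH:7]=O>>C[CH:5](C)[CH:7]=O.N[NH:9]N`. What changes in this step is this: a carbon-carbon bond forms, a hydrogen-nitrogen bond forms, a carbon-hydrogen bond breaks and a carbon-nitrogen bond breaks; the class of this step holds steps that start from two molecules, taken from a public data set and computed anew, that share one pattern of such changes with it. Of a structure only the changing bonds, and which of them have an atom in common, decide on membership; 10 non-hydrogen atoms is the largest member's size.

What are the two molecules? The one on the left is propane, and its labelled atom C5 is the middle carbon of the chain: two methyl groups sit on it, along with H5 and one further hydrogen. The partner is a chain of three nitrogens with a formyl group on the middle one. That middle nitrogen is N9, and it bears two amino groups and the formyl carbon C7. On C7 you find a doubly bonded oxygen and one hydrogen.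

Which atoms carry the change? Follow the labels across the arrow: C5-H5 breaks and N9-C7 breaks, while C5-C7 forms and H5-N9 forms. Each of those bonds lies between two of the atoms C5, H5, N9 and C7, and at the saddle point these atoms stand in a ring of four. What is new in the products? C5 now bears the formyl group and is the branching carbon of `C[CH:5](C)[CH:7]=O`, and N9 now bears the former H5 in `NNN`.

B3LYP-D3(BJ)/def2-SVP for energies, geometries and harmonic frequencies alike, ideal gases at 298.15 K and 1 atm each; in this class two molecules meet at the saddle point, and barriers count from the separated molecules. The Gibbs free energy of activation is the electronic barrier plus the changes in zero-point energy and thermal enthalpy, plus the entropy term, which is minus the temperature times the change in entropy. The electronic barrier of this step, 71.6 kcal/mol, becomes 81.4 kcal/mol in free energy: the correction amounts to +9.8 kcal/mol. +12.7 kcal/mol is the entropy term by itself: where two molecules moved and turned freely, one unit does so at the saddle point, and the rest has become vibration. Counted over 130 of the class's steps, the correction has a median of +9.7 kcal/mol; the middle four fifths reach from +8.3 kcal/mol to +11.2 kcal/mol; the step told here lies inside that range. For a further step of the class: its electronic barrier plus 9.7 kcal/mol, margin 1.5 kcal/mol: enough in at least four of five counted steps. Here: 81.3 kcal/mol by the sum, 81.4 kcal/mol by the calculation: 0.1 kcal/mol apart, inside the margin.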